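`CC[C:3]1=[CH:5][C@H:1]([SiH3:8])[CH:2]=[CH:4]1`

A: The silyl group sits on C1, the one saturated ring carbon, flanked by C5 and C2. The ethyl group sits on C3, which is bonded to C5 and C4. The step as drawn is `CC[C:3]1=[CH:5][C@H:1]([SiH3:8])[CH:2]=[CH:4]1>>CC[C:3]1=[CH:4][C@@H:2]([SiH3:8])[CH:1]=[CH:5]1`.

B: What moves?

A: As drawn, from left to right, this step is a [1,5]-sigmatropic shift of a silyl group around a cyclopentadiene ring.

A: Si8-C1 breaks and Si8-C2 forms. C2-C4 and C3-C5 drop to single bonds, and C1-C5 and C4-C3 rise to double bonds.

B: Does the ethyl group touch any of the atoms that hold silicon?

A: C3 is bonded to neither C1 nor C2.

B: What would one expect from the structures alone?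

A: The forecaster pictured silicon bridging C1 and C2 on one ring face. It reasoned that a large, polarisable silicon would pay little for this bridge. From that it expected a barrier typical of an unassisted silyl shift.

B: And the two sides of the step?

A: The forecaster concluded that reactant and product would share one constitution. It thought they would be mirror images. It judged that the ethyl group would exert no meaningful bias, and that the two sides should match in energy.

B: How high is the saddle point, then?

A: First the terms: what follows is electronic energy at ωB97M-V/def2-TZVP on geometries from B3LYP-D3(BJ)/def2-SVP in the gas phase wherever nothing else is named, with each barrier counted from the reactant at its lowest located minimum. On those terms the calculation gives a 13.3 kcal/mol barrier in electronic energy above the reactant at its lowest located minimum at ωB97M-V/def2-TZVP//B3LYP-D3(BJ)/def2-SVP in the gas phase. As for the climb, the blind forecast of 14.0 kcal/mol for the barrier in electronic energy above the reactant at its lowest located minimum at ωB97M-V/def2-TZVP//B3LYP-D3(BJ)/def2-SVP in the gas phase lies 0.7 kcal/mol over the calculated value and counts as a hit.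

B: And counted from the minimum at the reactant end of the path?

A: That count yields a 13.3 kcal/mol barrier in electronic energy above the minimum at the reactant end of the path at ωB97M-V/def2-TZVP//B3LYP-D3(BJ)/def2-SVP in the gas phase.

B: Keep the geometries and change the method: what comes out?

A: The barrier in electronic energy above the reactant at its lowest located minimum in the gas phase, always with the saddle point and the minima on both sides as optimised at B3LYP-D3(BJ)/def2-SVP, comes to 14.6 kcal/mol at B3LYP-D3(BJ)/def2-SVP, 12.9 kcal/mol at M06-2X/6-311+G(d,p), 14.2 kcal/mol at ωB97X-D/def2-TZVP and 13.3 kcal/mol at ωB97M-V/def2-TZVP.

B: Set two of those against the level of the geometries.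

A: Going from B3LYP-D3(BJ)/def2-SVP to M06-2X/6-311+G(d,p)//B3LYP-D3(BJ)/def2-SVP, in electronic energy in the gas phase, lowers the barrier, counted from the reactant at its lowest located minimum, by 1.6 kcal/mol. Next, going from B3LYP-D3(BJ)/def2-SVP to ωB97X-D/def2-TZVP//B3LYP-D3(BJ)/def2-SVP, in electronic energy in the gas phase, moves the barrier, counted from the reactant at its lowest located minimum, by 0.4 kcal/mol, which counts as about the same.

B: Now put a continuum around the molecule.

A: Going from the gas phase to a conductor-like polarizable continuum model of acetonitrile at B3LYP-D3(BJ)/def2-SVP, in electronic energy, moves the barrier, counted from the reactant at its lowest located minimum, by 0.2 kcal/mol, which counts as about the same.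

B: The second model of that solvent?

A: Going from the gas phase to the SMD (solvation model based on density) continuum model of acetonitrile at B3LYP-D3(BJ)/def2-SVP, in electronic energy, moves the barrier, counted from the reactant at its lowest located minimum, by 0.3 kcal/mol, which counts as about the same.

B: And the other solvent?

A: Going from the gas phase to a conductor-like polarizable continuum model of toluene at B3LYP-D3(BJ)/def2-SVP, in electronic energy, moves the barrier, counted from the reactant at its lowest located minimum, by 0.1 kcal/mol, which counts as about the same. With its second model, going from the gas phase to the SMD (solvation model based on density) continuum model of toluene at B3LYP-D3(BJ)/def2-SVP, in electronic energy, moves the barrier, counted from the reactant at its lowest located minimum, by 0.1 kcal/mol, which counts as about the same.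

B: Where does the step lead?

A: The step gives a reaction energy of 0.0 kcal/mol in electronic energy between the minima at the two ends of the path at ωB97M-V/def2-TZVP//B3LYP-D3(BJ)/def2-SVP in the gas phase. The geometry level gives a reaction energy of 0.0 kcal/mol in electronic energy between the minima at the two ends of the path at B3LYP-D3(BJ)/def2-SVP in the gas phase. The two sides give a reaction energy of 0.0 kcal/mol in electronic energy between the separate, relaxed molecules of the two sides at ωB97M-V/def2-TZVP//B3LYP-D3(BJ)/def2-SVP in the gas phase. The blind forecast of 0.0 kcal/mol for the reaction energy in electronic energy between the separate, relaxed molecules of the two sides at ωB97M-V/def2-TZVP//B3LYP-D3(BJ)/def2-SVP in the gas phase is exactly the calculated value and counts as a hit.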